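`[OH+]=C([C:9](Cl)=[CH2:4])/[CH:1]=[CH:7]/F`

The cation in this case carries its formal positive charge on the oxygen of a protonated carbonyl group, and the carbonyl carbon bears two alkenyl arms. One arm runs through C9, which holds a chlorine atom and a terminal methylene carbon, C4. The other runs through C1 to C7, which holds a fluorine atom and one hydrogen. The step as drawn is `[OH+]=C([C:9](Cl)=[CH2:4])/[CH:1]=[CH:7]/F>>OC1=[CH:1][C@H:7](F)[CH2:4][C+:9]1Cl`. As drawn, from left to right, this step is a Nazarov cyclisation. The product, `OC1=[CH:1][C@H:7](F)[CH2:4][C+:9]1Cl`, holds a five-membered ring, a hydroxyl group on a ring carbon and the formal positive charge on the ring carbon that bears chlorine. One bond forms, C4-C7, joining the ends of the two arms. C4-C9 drops to a single bond, and so do C1-C7 and the carbon-oxygen bond, while the bond from the carbonyl carbon to C1 rises to a double bond.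

Bond orders are Wiberg bond orders in the IAO basis and charges are IAO charges, at B3LYP-D3(BJ)/def2-SVP. How far has each of the changes between numbered atoms gone at the saddle point, and what charges do the two joining carbons carry on the way there? The calculation locates a saddle point with a single imaginary frequency of 326i cm-1. The optimised structure has a C4-C7 distance of 2.15 Å at the transition state and C4-C7 with a bond order of 0.39. The new bond ends with a C4-C7 distance of 1.55 Å at the product end of the path. C4-C7 has covered 38% of the way to its product bond order at the transition state. The other two bonds in question appear as C4-C9 with a bond order of 1.44 and C1-C7 with a bond order of 1.30. The transition state is early, and the path runs in one stage. For the methylene carbon, the computed values are a charge of -0.19 e on C4 at the reactant end of the path and a charge of -0.23 e on C4 at the transition state. For the fluorine-bearing carbon, they are a charge of 0.31 e on C7 at the reactant end of the path and a charge of 0.27 e on C7 at the transition state.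

How high is the climb to this saddle point? The level is ωB97M-V/def2-TZVP//B3LYP-D3(BJ)/def2-SVP in the gas phase and the energies are given in electronic energy, unless something else is named; a barrier is counted from the minimum at the reactant end of the path. The step carries a 13.7 kcal/mol barrier in electronic energy above the minimum at the reactant end of the path at ωB97M-V/def2-TZVP//B3LYP-D3(BJ)/def2-SVP in the gas phase. What does a continuum medium do to this climb? Going from the gas phase to the SMD (solvation model based on density) continuum model of acetonitrile at B3LYP-D3(BJ)/def2-SVP, in electronic energy, lowers the barrier, counted from the reactant at its lowest located minimum, by 4.9 kcal/mol. And where does the step end? The path closes with a reaction energy in electronic energy between the minima at the two ends of the path at ωB97M-V/def2-TZVP//B3LYP-D3(BJ)/def2-SVP in the gas phase that comes to -7.4 kcal/mol.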